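Student: How close can a forecast made from the bare structures come to the computed transition state of this double hydrogen transfer?

Tutor: Let us begin with what the forecaster could see and what it could not. The forecaster had the structures, the bonds that change, the level and the medium in front of it. No number of the calculation reached it.

Look at the structures as it did. Partner A is `[H]/N=[CH:5]\[NH2:9]`, which bears H5, C5, H9 and N9, and partner B is `[CH2:1]=[O:2]`, which bears C1 and O2. As drawn, H5 is bonded to C5 and H9 to N9, and C1 and O2 are joined by the double bond of partner B. The step moves both hydrogens over to partner B: C1-H5 and O2-H9 form, while H5-C5 and H9-N9 break. Meanwhile C1-O2 drops to a single bond and N9-C5 rises to a double bond. The reacting atoms C5, H5, C1, O2, H9 and N9 make up a ring of six atoms at the transition state.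

Now the reasoning. The forecaster pictured H5 as moving from carbon to carbon with hydride character. It reasoned that H9 would move as a proton from nitrogen to oxygen, and it thought that such a move would be cheap. H9-N9 should therefore stretch only moderately at the saddle point. The forecaster judged the transfer of H5 to be the hard part. C1-H5 should stay long at the saddle point, since C1 would have to pyramidalise.

For the energy, the forecaster thought that the product would lie high, and it reasoned that the reaction would not run strongly downhill. The forecaster argued that the nitrogens of partner A would ease the transfer, and it reasoned that the lost conjugation in partner A would work against that. The forecaster inferred a figure for the barrier from these effects. The forecaster concluded that the transition state would be central.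

Now to the optimised saddle point, which has a single imaginary frequency of 1500i cm-1. Take the new bond at C1. The product end of the path gives the scale, with C1-H5 measuring 1.11 Å at the product end of the path, and the saddle point has C1-H5 measuring 1.29 Å at the transition state. The forecast of 1.45 Å for C1-H5 came out 0.16 Å too long.

At the nitrogen, the computed structure starts from H9-N9 measuring 1.02 Å at the reactant end of the path and reaches H9-N9 measuring 1.24 Å at the transition state. The forecast of 1.25 Å for H9-N9 came out 0.01 Å too long, which counts as a hit.

The remaining pair in the ring is O2-H9 measuring 1.22 Å and H5-C5 measuring 1.41 Å. Then comes the motion across the saddle point. O2-H9 makes up 36% of the stretching of the four forming and breaking bonds in the imaginary mode, and H9-N9 makes up 33% of the stretching of the four forming and breaking bonds in the imaginary mode. At the carbon end of the ring, C1-H5 makes up 13% of the stretching of the four forming and breaking bonds in the imaginary mode, and H5-C5 makes up 18% of the stretching of the four forming and breaking bonds in the imaginary mode.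

Next we need a measure of bonding. Here by bond order is meant the Wiberg bond order in the IAO basis, by charge the IAO charge, at B3LYP-D3(BJ)/def2-SVP. Around H5 the computed structure has a bond order of 0.55 for C1-H5 at the transition state and a bond order of 0.38 for H5-C5. Around H9 it has a bond order of 0.41 for O2-H9 and a bond order of 0.48 for H9-N9. The two heavy-atom bonds of the ring carry a bond order of 1.50 for N9-C5 and a bond order of 1.29 for C1-O2.

Set those beside the two ends of the path. C1-H5 has covered 57% of the way to its product bond order, and H5-C5 has covered 59% of the way to its product bond order. At the transition state, H5-C5 and C1-H5 are about equally far along. Likewise, O2-H9 has covered 47% of the way to its product bond order at the transition state, and H9-N9 has covered 46% of the way to its product bond order. O2-H9 and H9-N9 are about equally far along at the transition state. The four forming and breaking bonds have made 52% of their change in bond order on average at the transition state. The blind forecast that the transition state would be central holds: the saddle point is central. Along the path the bonds change in one stage, and along the path H5-C5 and H9-N9 change together.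

What passes between the molecules at that point? Partner A has given up 0.27 e of charge at the transition state, and partner B has taken up 0.27 e of charge at the transition state.

That leaves the energy. What follows is electronic energy at ωB97M-V/def2-TZVP on geometries from B3LYP-D3(BJ)/def2-SVP in the gas phase wherever nothing else is named, with each barrier counted from the complex of the two partners. The two ends of the path are separated by a 0.4 kcal/mol reaction energy in electronic energy between the minima at the two ends of the path at ωB97M-V/def2-TZVP//B3LYP-D3(BJ)/def2-SVP in the gas phase. Bending each partner into its saddle-point geometry has a price. The electronic distortion energy of partner B at B3LYP-D3(BJ)/def2-SVP in the gas phase, 16.2 kcal/mol, is smaller than that of partner A, 60.3 kcal/mol. Against that price stands an electronic interaction energy of -42.2 kcal/mol between the two distorted partners at the transition state at B3LYP-D3(BJ)/def2-SVP in the gas phase.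

Finally, the height of the pass itself. Keeping the structures of the saddle point and of the minima on both sides as B3LYP-D3(BJ)/def2-SVP gave them, the barrier in electronic energy above the complex of the two partners in the gas phase is 41.7 kcal/mol at B3LYP-D3(BJ)/def2-SVP, 45.6 kcal/mol at M06-2X/def2-TZVP and 48.2 kcal/mol at ωB97M-V/def2-TZVP. The blind forecast of 34.0 kcal/mol for the barrier in electronic energy above the complex of the two partners at ωB97M-V/def2-TZVP//B3LYP-D3(BJ)/def2-SVP in the gas phase came out 14.2 kcal/mol too low.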